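How high is the barrier when this diazo compound meets this vinyl selenide, and how far does that number differ from one surrounding to another?

Let us begin with the two partners as drawn, since they already tell us a great deal: `CC[C:8](C)=[N+:7]=[N-:2].C[Se][CH:1]=[CH2:9]>>CC[C@@:8]1(C)[N:7]=[N:2][C@H:1]([Se]C)[CH2:9]1`. In the diazo partner, C8 carries an ethyl group and a methyl group and has no hydrogen. C8 is doubly bonded to N7, which bears the formal plus charge, and N7 is doubly bonded to the end atom N2, which bears the formal minus charge. That gives a chain of three atoms, with a carbon at one end and a nitrogen at the other. In the vinyl partner, a selenium atom with a methyl group on it sits on C1, which also holds one hydrogen. C1 is doubly bonded to C9, a methylene end.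

Now follow the atoms across the arrow. C9 is bonded to C8 on the right, and C1 is bonded to N2. So the two ends of the three-atom chain attach to the two ends of the carbon-carbon double bond, and two bonds form. The product is a five-membered ring, running C8, N7, N2, C1, C9, and its two nitrogens are joined by a double bond. C8 keeps its ethyl and methyl groups. C1 keeps its selenium group and its hydrogen, so the selenium stands on the ring carbon next to N2, while C9 is the ring methylene between C8 and C1. The product as drawn has two stereocentres, C8 and C1, and it carries no formal charges. At the saddle point of this step, C8, N7, N2, C1 and C9 form a ring of five atoms.

Now for the energy of this step.

No structure was relaxed in a solvent: each number there rests on single points at the gas-phase geometries and is set against the gas phase; energies are electronic, at B3LYP-D3(BJ)/def2-SVP, the barrier counted from the complex of the two partners; 0.5 kcal/mol or less counts as about the same.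

For this pair, the calculation finds a barrier of 13.5 kcal/mol in the gas phase.

The conductor-like model lowers the barrier by 0.4 kcal/mol in acetonitrile and lowers it by 0.2 kcal/mol in toluene: both count as about the same as in the gas phase.

SMD lowers the barrier by 0.6 kcal/mol in acetonitrile and lowers it by 0.3 kcal/mol in toluene: the second counts as about the same as in the gas phase.

The conductor-like model and SMD lie within 0.5 kcal/mol of each other in the barrier, for each solvent.

The charges are IAO charges.

The labelled atoms are C8 with its ethyl and methyl groups, N7 and N2 of the diazo unit, and C1 and C9 of the vinyl unit; at them C8-C9 and N2-C1 form, C8-N7 and C9-C1 each drop to a single bond, and N7-N2 is drawn double on both sides.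

At the transition state the labelled atoms bear 0.17 e less charge, signs aside, than at the reactant end of the path.

Of every 100 steps computed alike whose labelled atoms bear over 0.10 e less charge, signs aside, at the transition state, acetonitrile in the conductor-like model lowers the barrier in 31, leaves it about the same in 35 and raises it in 34: this step is one of the 35 with about the same barrier; in SMD acetonitrile lowers this step's barrier.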